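Which groups sit at the reacting atoms? The alkyne `[CH:6]#[C:9]C` carries a methyl group on C9 and a hydrogen on C6. In the sulfenic acid `[OH:7][S:2]c1ccccc1Cl`, S2 is bonded to O7, which bears H7, and to a benzene ring with a chlorine on the carbon next to the one bonded to sulfur. The reaction as drawn is `C[C:9]#[CH:6].Clc1ccccc1[S:2][OH:7]>>C[C:9](=[CH2:6])[S@:2](c1ccccc1Cl)=[O:7]`. As drawn, from left to right, this step is a syn addition of a sulfenic acid to an alkyne over five centres, giving the vinyl sulfoxide.

Which bonds change between the named atoms? The O7-H7 bond breaks, and the new C6-H7 bond forms at the terminal alkyne carbon. The C9-S2 bond forms at the carbon carrying the methyl group.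

What is new in the product `[CH2:6]=[C:9](C)[S@@:2](=[O:7])c1ccccc1Cl`? C6 is a methylene end with two hydrogens, and the C6-C9 bond, triple in the alkyne, is double here. C9 now bears S2 beside its methyl group. S2 bears C9, the chlorinated ring and a doubly bonded O7, and it is drawn as a stereocentre.

Electronic energies in the gas phase, barriers from the separated molecules; both levels on geometries from B3LYP-D3(BJ)/def2-SVP.

This step's barrier reads 14.3 kcal/mol at M06-2X/def2-TZVP and 13.3 kcal/mol at ωB97M-V/def2-TZVP, a move by -1.0 kcal/mol. Of its class 338 steps are computed alike: for them that move has a median of -0.6 kcal/mol, and eight of ten lie between -1.1 kcal/mol and -0.3 kcal/mol: this step lies inside that span. The ωB97M-V/def2-TZVP barrier of a next step computed alike is estimated from its M06-2X/def2-TZVP barrier by adding the class's median, and 0.5 kcal/mol is the allowance: in the class itself that held for eight of ten or more of the steps. This step itself: 14.3 kcal/mol at M06-2X/def2-TZVP against 13.3 kcal/mol at ωB97M-V/def2-TZVP, 1.0 kcal/mol apart; with the median added 13.7 kcal/mol, 0.4 kcal/mol apart: within the allowance. The 338 steps counted include this step.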